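Notes to self, groups at the reacting atoms: the diene `[CH2:4]=[CH:8]/[CH:1]=[CH:7]/C#N` carries a cyano group on its end carbon C7, and its other end, C4, is an unsubstituted methylene end. The thiocarbonyl compound `C[C:6](=[S:9])c1ncco1` has C6 doubly bonded to S9, and C6 also carries a methyl group and an oxazole ring, joined through the ring carbon that lies between nitrogen and oxygen. Whole reaction as drawn: `N#C/[CH:7]=[CH:1]/[CH:8]=[CH2:4].C[C:6](c1ncco1)=[S:9]>>C[C@:6]1(c2ncco2)[C@@H:7](C#N)[CH:1]=[CH:8][CH2:4][S:9]1`. The step drawn here, read from left to right, is a hetero-Diels-Alder reaction of a diene with a thiocarbonyl compound. Two bonds form, C7-C6 and C4-S9, so the cyano-bearing end of the diene goes onto the thiocarbonyl carbon and the methylene end onto sulfur. C6-S9 drops to a single bond. In the diene, C7-C1 and C8-C4 each drop to a single bond, and C1-C8 rises to a double bond. The product has a new six-membered ring containing sulfur: C6 now bears the methyl group, the oxazole ring, S9 and C7; C7 bears the cyano group and a hydrogen; S9 links C6 and C4. C6 and C7 are drawn as stereocentres. The geometries come from B3LYP-D3(BJ)/def2-SVP; the barriers, electronic energies in the gas phase, count from the separated molecules. The path computed for this step runs through the endo saddle point, though the exo one is lower in energy. From B3LYP-D3(BJ)/def2-SVP to B3LYP-D3(BJ)/def2-TZVP this step's barrier goes from 5.1 kcal/mol to 7.9 kcal/mol: by +2.8 kcal/mol. The 148 steps of its class computed alike show +3.6 kcal/mol in the median for that change, eight of ten between +2.6 kcal/mol and +4.5 kcal/mol: this step lies inside that span. A next step of this class computed alike: its barrier at B3LYP-D3(BJ)/def2-SVP plus the class's median, give or take 1.0 kcal/mol, is what to expect at B3LYP-D3(BJ)/def2-TZVP: it held in eight of ten or more of these steps. The bare distance between this step's two barriers is 2.8 kcal/mol; counting the median in, the sum is 8.7 kcal/mol, the distance 0.8 kcal/mol: within the allowance. None of the 148 steps counted is this step.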